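Let us look at what sits where in `[CH2:7]=[N+:9]=[N-:1].C[C:2]#[C:6]c1cccnc1>>C[C:2]1=[C:6](c2cccnc2)[CH2:7][N:9]=[N:1]1`. A methyl group stands on C2 and a pyridyl ring on C6. C7 is the methylene end of the partner, and N1 is its terminal nitrogen, with N9 between them. Two bonds form, C7-C6 and N1-C2, and the product ring holds five atoms.

The step drawn here, read from left to right, is a 1,3-dipolar cycloaddition of a diazo compound to an alkyne.

How high should the climb be? The forecaster reasoned that the pyridyl ring should help the alkyne only mildly. It reasoned that the barrier should sit somewhat above that of a terminal alkyne, because an internal alkyne would be less polarized. The forecaster expected a strongly negative reaction energy, because two new sigma bonds would outweigh the two pi bonds given up. It expected the saturated ring carbon to take back some of that gain.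

Now we need a convention for our energies: what follows is electronic energy at ωB97M-V/def2-TZVP on geometries from B3LYP-D3(BJ)/def2-SVP in the gas phase, with each barrier counted from the separated molecules, wherever nothing else is named. For the saddle point of this step, the calculation finds an 18.9 kcal/mol barrier in electronic energy above the separated molecules at ωB97M-V/def2-TZVP//B3LYP-D3(BJ)/def2-SVP in the gas phase. The blind forecast of 17.0 kcal/mol for the barrier in electronic energy above the separated molecules at ωB97M-V/def2-TZVP//B3LYP-D3(BJ)/def2-SVP in the gas phase proved 1.9 kcal/mol too low, which counts as a hit.

Let us go through the kinds of energy one at a time. Zero-point energy comes first, and we write a 20.4 kcal/mol barrier in electronic energy with zero-point energy above the separated molecules at ωB97M-V/def2-TZVP//B3LYP-D3(BJ)/def2-SVP in the gas phase. The enthalpy of activation is the heat that has to go in at constant pressure to bring the starting molecules to the saddle point. On that count we have a 19.6 kcal/mol barrier in enthalpy above the separated molecules at ωB97M-V/def2-TZVP//B3LYP-D3(BJ)/def2-SVP in the gas phase. Free energy comes next, as a 32.4 kcal/mol barrier in free energy (harmonic, 1 atm) above the separated molecules at ωB97M-V/def2-TZVP//B3LYP-D3(BJ)/def2-SVP in the gas phase. With the low modes treated after Grimme, we read a 32.4 kcal/mol barrier in free energy (low modes after Grimme, 1 atm) above the separated molecules at ωB97M-V/def2-TZVP//B3LYP-D3(BJ)/def2-SVP in the gas phase. A change of standard state brings us to a 30.5 kcal/mol barrier in free energy (harmonic, 1 M) above the separated molecules at ωB97M-V/def2-TZVP//B3LYP-D3(BJ)/def2-SVP in the gas phase. The two changes at once give a 30.5 kcal/mol barrier in free energy (low modes after Grimme, 1 M) above the separated molecules at ωB97M-V/def2-TZVP//B3LYP-D3(BJ)/def2-SVP in the gas phase.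

Now for the starting point of the count. The two partners also form a complex at the reactant end of the path, and that minimum is a zero of its own. On this zero we have a 22.3 kcal/mol barrier in electronic energy above the complex of the two partners at ωB97M-V/def2-TZVP//B3LYP-D3(BJ)/def2-SVP in the gas phase. Beside it stands a 27.1 kcal/mol barrier in free energy (harmonic, 1 atm) above the complex of the two partners at ωB97M-V/def2-TZVP//B3LYP-D3(BJ)/def2-SVP in the gas phase. Counted from the complex of the two partners the barrier in electronic energy at B3LYP-D3(BJ)/def2-SVP in the gas phase is 4.8 kcal/mol higher than counted from the separated molecules. One caution: in a basis of this size each partner borrows the other's basis functions once the two are close, which lowers the complex and the transition state by a few kcal/mol against the separated molecules (basis-set superposition).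

That leaves where the step leads. The path shows a reaction energy of -48.0 kcal/mol in electronic energy between the minima at the two ends of the path at B3LYP-D3(BJ)/def2-SVP in the gas phase. The path also shows a reaction energy of -51.8 kcal/mol in electronic energy between the minima at the two ends of the path at ωB97M-V/def2-TZVP//B3LYP-D3(BJ)/def2-SVP in the gas phase. The calculation gives a reaction energy of -55.2 kcal/mol in electronic energy between the separate, relaxed molecules of the two sides at ωB97M-V/def2-TZVP//B3LYP-D3(BJ)/def2-SVP in the gas phase. The blind forecast of -47.0 kcal/mol for the reaction energy in electronic energy between the separate, relaxed molecules of the two sides at ωB97M-V/def2-TZVP//B3LYP-D3(BJ)/def2-SVP in the gas phase proved 8.2 kcal/mol too high.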